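How high is the barrier of the step `C/[N+:1]([O-:8])=[CH:5]/C1CC1.c1coc([C:3]#[CH:6])c1>>C[N:1]1[O:8][C:3](c2ccco2)=[CH:6][C@H:5]1C1CC1` at each level of theory on one set of structures, and how far does each number stand from that of the level at which the geometry was found?

In the drawn reactants, N1 carries a methyl group and O8, and it bears the formal positive charge while O8 bears the formal negative one. N1 is doubly bonded to C5, and C5 holds a hydrogen and a cyclopropyl ring. In the other reactant, C3 carries a furan ring through the carbon next to the ring oxygen, and C3 is triply bonded to C6, the terminal carbon with its hydrogen. The step drawn here, read from left to right, is a 1,3-dipolar cycloaddition of a nitrone to an alkyne. The bonds C5-C6 and O8-C3 form, and C5-N1 drops to a single bond. C6-C3 stands as a double bond in the product. That product holds a five-membered ring of N1, O8, C3, C6 and C5, with the furan ring still on C3 and the cyclopropyl ring still on C5.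

At the saddle point the reacting atoms form a ring of five atoms. This saddle point and the minima on both sides were optimised at B3LYP-D3(BJ)/def2-SVP, and every other level is a single point on those structures. What barrier does each level give, what reaction energy, and what is the shift in each barrier?

Unless something else is named, an energy here is an electronic energy at B3LYP-D3(BJ)/def2-SVP in the gas phase and a barrier is counted from the separated molecules. For the level of the geometry, the calculation arrives at an 8.4 kcal/mol barrier at B3LYP-D3(BJ)/def2-SVP in the gas phase, in electronic energy, above the separated molecules. The first single point yields a 13.4 kcal/mol barrier at B3LYP-D3(BJ)/def2-TZVP//B3LYP-D3(BJ)/def2-SVP in the gas phase, in electronic energy, above the separated molecules. The second brings an 11.3 kcal/mol barrier at PBE0-D3(BJ)/def2-TZVP//B3LYP-D3(BJ)/def2-SVP in the gas phase, in electronic energy, above the separated molecules. Next stands a 15.4 kcal/mol barrier at M06-2X/def2-TZVP//B3LYP-D3(BJ)/def2-SVP in the gas phase, in electronic energy, above the separated molecules. The series of barriers closes with a 13.5 kcal/mol barrier at ωB97M-V/def2-TZVP//B3LYP-D3(BJ)/def2-SVP in the gas phase, in electronic energy, above the separated molecules.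

What energy separates the two sides of the step? The level of the geometry has a reaction energy of -51.0 kcal/mol at B3LYP-D3(BJ)/def2-SVP in the gas phase, in electronic energy, between the separate, relaxed molecules of the two sides. The first single point yields a reaction energy of -42.3 kcal/mol at B3LYP-D3(BJ)/def2-TZVP//B3LYP-D3(BJ)/def2-SVP in the gas phase, in electronic energy, between the separate, relaxed molecules of the two sides. Next come a reaction energy of -51.7 kcal/mol at PBE0-D3(BJ)/def2-TZVP//B3LYP-D3(BJ)/def2-SVP in the gas phase, in electronic energy, between the separate, relaxed molecules of the two sides and a reaction energy of -49.1 kcal/mol at M06-2X/def2-TZVP//B3LYP-D3(BJ)/def2-SVP in the gas phase, in electronic energy, between the separate, relaxed molecules of the two sides. The series closes with a reaction energy of -52.1 kcal/mol at ωB97M-V/def2-TZVP//B3LYP-D3(BJ)/def2-SVP in the gas phase, in electronic energy, between the separate, relaxed molecules of the two sides.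

Now the shifts in the barrier, in the same order of levels. For the first single point, set against B3LYP-D3(BJ)/def2-SVP, B3LYP-D3(BJ)/def2-TZVP//B3LYP-D3(BJ)/def2-SVP raises the barrier, counted from the separated molecules, by 5.0 kcal/mol; both barriers are in electronic energy in the gas phase. For the second, set against B3LYP-D3(BJ)/def2-SVP, PBE0-D3(BJ)/def2-TZVP//B3LYP-D3(BJ)/def2-SVP raises the barrier, counted from the separated molecules, by 2.9 kcal/mol; both barriers are in electronic energy in the gas phase. For the third, set against B3LYP-D3(BJ)/def2-SVP, M06-2X/def2-TZVP//B3LYP-D3(BJ)/def2-SVP raises the barrier, counted from the separated molecules, by 7.0 kcal/mol; both barriers are in electronic energy in the gas phase. For the fourth, set against B3LYP-D3(BJ)/def2-SVP, ωB97M-V/def2-TZVP//B3LYP-D3(BJ)/def2-SVP raises the barrier, counted from the separated molecules, by 5.1 kcal/mol; both barriers are in electronic energy in the gas phase.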